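`C[C:9](CC#N)=[CH2:10].N#Cc1cccc([C:7](=[O:3])[O:2][OH:5])c1>>C[C@:9]1(CC#N)[CH2:10][O:5]1.N#Cc1cccc([C:7]([OH:3])=[O:2])c1`

`C[C:9](C)=[CH2:10].N#Cc1cccc([C:7](=[O:3])[O:2][OH:5])c1>>C[C:9]1(C)[CH2:10][O:5]1.N#Cc1cccc([C:7]([OH:3])=[O:2])c1`

As drawn, from left to right, either reaction is an epoxidation of an alkene by a peracid (the Prilezhaev reaction).

C9 of the alkene carries a cyanomethyl group in the cyanomethyl member and a methyl group in the methyl member, and that is the one change between the two drawings. The changed group is bonded directly to C9, an atom that gains a bond in the reaction. In the cyanomethyl member, a methylene carbon links C9 to the cyano group.

The rest of the drawing is shared. Each alkene has a terminal methylene, C10, double-bonded to C9, and C9 also holds one methyl group in both. The oxidant is a peracid on a benzene ring, with a cyano group meta to the peracid carbon C7. C7 bears the carbonyl oxygen O3 and the oxygen O2, and O2 is joined to O5, which carries H5.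

In both reactions three bonds form and two break. O5 bonds to both alkene carbons, so C10-O5 and C9-O5 form, and O5-O2 and O5-H5 break. H5 ends up on O3, forming H5-O3. C10-C9 drops to a single bond, C7-O3 drops to a single bond, and O2-C7 rises to a double bond.

The products are an epoxide, a three-membered ring of C9, C10 and O5, and meta-cyanobenzoic acid. The epoxide keeps the changed group on C9, which in the cyanomethyl member is a stereocentre, drawn as one enantiomer.

A barrier means, for both members, the height above the separated molecules; each structure is optimised at B3LYP-D3(BJ)/def2-SVP, and the harmonic frequencies are computed on it at the same level; at 1.0 kcal/mol or less a gap counts as too close to call; the barriers are told at B3LYP-D3(BJ)/def2-SVP, in the gas phase, all of them; for the free energies every molecule counts as an ideal gas at 1 atm and 298.15 K; at the saddle point the two molecules move as one: of two molecules' translation and rotation only one molecule's is left, and the free energy counts that loss where the electronic energy does not.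

For the cyanomethyl member the barrier in electronic energy is 10.4 kcal/mol, for the methyl member it is 8.1 kcal/mol; the gap is 2.3 kcal/mol, and the lower barrier is the methyl member's.

The cyanomethyl member comes to a barrier of 21.3 kcal/mol in free energy, the methyl member to one of 18.6 kcal/mol; between the two lies a gap of 2.7 kcal/mol, the methyl member being the lower.

The barriers move by +10.9 kcal/mol for the cyanomethyl member and by +10.5 kcal/mol for the methyl member between electronic energy and free energy; the methyl member's barrier less the cyanomethyl member's makes a gap of -2.3 kcal/mol before the change and of -2.7 kcal/mol after, a move of 0.4 kcal/mol.

Taking the counted pairs of the class together, 551 pairs of 404 reactions, a gap moves by 0.3 kcal/mol in the median where a barrier moves by 10.9 kcal/mol (sizes alone), and by 0.8 kcal/mol or less in eight pairs of ten; the order that is called in electronic energy, in 390 pairs, stands in free energy in 361, is turned round in none and is too close to call in 29; the count holds this pair too.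

Where a further pair of the class comes in, the gap in free energy is usually found within 0.8 kcal/mol of the gap in electronic energy; the barriers themselves move at least twice as far: 10.9 kcal/mol in the median against 0.3 kcal/mol; what is counted is how the change of the kind of energy carries through a pair, not the error of the harmonic treatment.

Here the gap moves by 0.4 kcal/mol and so lies within the 0.8 kcal/mol that eight of ten keep; the pair's order holds: the methyl member has the lower barrier in electronic energy and in free energy.

How often such an estimate holds was counted on some computed cases of the class; for further cases it may hold less often.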